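Which bonds have to be made and broken in `c1cc([C@@H:8]2[C@@H:1]3[CH:6]=[CH:5][C@@H:10]([CH:9]=[CH:3]3)[CH2:7]2)co1>>[cH:5]1[cH:6][cH:1][cH:3][cH:9][cH:10]1.c1cc([CH:8]=[CH2:7])co1`? As drawn, from left to right, this step is a retro-Diels-Alder loss of an alkene from a bicyclooctadiene to an arene. C1-C8 and C10-C7 break, and no bond forms between atoms that start apart. What is the reactant? It is a bicyclooctadiene whose bridgehead carbons, C1 and C10, are joined by three two-carbon bridges: C6-C5, C3-C9 and C8-C7. What sits at the reacting atoms? C8 carries one hydrogen and a furan ring, attached through a ring carbon that has no bond to the oxygen. C7 is a methylene, and C1 and C10 each carry one hydrogen. What are the products? C7-C8 rises to a double bond, which gives a vinylfuran with C7 as the methylene end of its vinyl group. The other product is benzene, a six-membered ring of C5, C6, C1, C3, C9 and C10. In that ring C1-C6, C1-C3, C5-C10 and C10-C9 gain double-bond character. C6-C5 and C3-C9 are the bonds drawn double in the reactant, and they stand as bonds of the benzene ring in the product. No structure was relaxed in a solvent model: each such model acts on the gas-phase geometries as they are; as its zero a barrier has the reactant at its lowest located minimum; the barriers told here are electronic energies, all at B3LYP-D3(BJ)/def2-SVP. From the gas phase to a conductor-like polarizable continuum model of acetonitrile this step's barrier goes from 25.0 kcal/mol to 24.3 kcal/mol: a change of -0.7 kcal/mol. In the class as counted, 158 steps, the median of the shifts is -0.7 kcal/mol, and -1.2 kcal/mol to -0.1 kcal/mol is the span of eight in ten; this step belongs to those counted and lies within that span. When a further step of the class is taken up, the estimate of the barrier in the conductor-like model of acetonitrile is the value in the gas phase less 0.7 kcal/mol; the margin on that is 0.6 kcal/mol (so far does the span reach from its median); that margin is on the change of medium alone; the margin of this class is larger than half of its median shift (0.6 kcal/mol against 0.7 kcal/mol): in eight of ten counted steps the barrier shifts the same way, by -1.2 kcal/mol at one end and -0.1 kcal/mol at the other. Put to this step, the rule gives 25.0 kcal/mol less 0.7 kcal/mol, or 24.3 kcal/mol: to the tenth the barrier computed in the conductor-like model of acetonitrile; with nothing taken off the gap would be 0.7 kcal/mol. This step's gas-phase barrier is better taken from ωB97M-V/def2-TZVP, which on the same geometries gives 33.0 kcal/mol.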